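`CCc1cccc(-[c:9]2[n:4][s:1][c:6](=O)[o:7]2)c1`

Bonds to track here, by label: C9-O7 and S1-C6, in `CCc1cccc(-[c:9]2[n:4][s:1][c:6](=O)[o:7]2)c1>>CCc1cccc([C:9]#[N+:4][S-:1])c1.O=[C:6]=[O:7]`. As drawn, from left to right, this step is a loss of carbon dioxide from a 1,3,4-oxathiazol-2-one to a nitrile sulfide.

The reactant is one molecule, a five-membered ring with a benzene ring attached. Read round the five-membered ring, the atoms are C9, N4, S1, C6 and O7, and O7 is bonded back to C9. C9 carries the aryl group, whose ethyl group stands meta to C9. C6 carries an exocyclic carbonyl oxygen, which has no label. N4, S1 and O7 carry nothing beyond their ring neighbours. C9-O7 and S1-C6 break, two bonds gone, and the ring opens.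

The product side has two molecules. One is the aryl nitrile sulfide `CCc1cccc([C:9]#[N+:4][S-:1])c1`. In it, C9-N4 is a triple bond as drawn, N4 has a formal positive charge, and S1 is the terminal atom with a formal negative charge. The other is carbon dioxide, `O=[C:6]=[O:7]`, made of C6, O7 and the carbonyl oxygen. C6-O7 rises to a double bond. The product side shows no bond between two atoms that stand apart in the reactant.

A reaction energy is the difference between the separate, relaxed molecules of the two sides; both levels are run on one set of geometries, from B3LYP-D3(BJ)/def2-SVP; the energies are electronic, in the gas phase. This step's reaction energy reads 17.1 kcal/mol at M06-2X/def2-TZVP and 21.7 kcal/mol at ωB97M-V/def2-TZVP: the reaction energy shifts by +4.6 kcal/mol. Among the 261 steps counted for this class, shifts run from +4.4 kcal/mol to +5.0 kcal/mol in eight cases of ten, with a median of +4.7 kcal/mol; this step is among those counted and lies inside that span. On a further step of the class, its reaction energy at M06-2X/def2-TZVP plus 4.7 kcal/mol stands for the one at ωB97M-V/def2-TZVP, allowing 0.3 kcal/mol, that span's farthest reach from its median; such a margin covers the move from one level to the other and says nothing of the error left at the second. On this step: 17.1 kcal/mol plus 4.7 kcal/mol gives 21.8 kcal/mol; the value computed at ωB97M-V/def2-TZVP is 21.7 kcal/mol; 0.1 kcal/mol apart, inside the margin.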